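Read from the structures as drawn, the reaction `CC(=O)[N-:4]/[N+:1](C)=[N:7]/C1CC1.C[CH:5]=[CH2:2]>>CC(=O)[N:4]1[N:1](C)[N:7](C2CC2)[CH2:2][C@@H:5]1C` carries an acetyl group on N4, a methyl group on N1, a cyclopropyl group on N7 and a methyl group on C5 of the alkene. As drawn, from left to right, this step is a 1,3-dipolar cycloaddition of an azimine to an alkene.

The azimine is an open chain of three nitrogens, N4, N1 and N7. N4 is drawn with a formal negative charge and is joined by a single bond to N1, which carries the formal positive charge. N1 is joined to N7 by a double bond. The acetyl group puts its carbonyl carbon directly on N4, and a ring carbon of the cyclopropyl group stands directly on N7. None of the three nitrogens bears a hydrogen. The alkene is propene. C2 is its methylene end, with two hydrogens and no carbon substituent. C5 is the inner alkene carbon, with one hydrogen and the methyl group. C2 and C5 share the double bond of this partner.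

Two bonds form in this step. N7-C2 forms between the cyclopropyl-bearing end of the chain and the methylene end of the alkene, and N4-C5 forms between the acetyl-bearing end of the chain and the methyl-bearing alkene carbon. N1, in the middle of the chain, takes up no new bond. N7-N1 drops to a single bond, and C2-C5 drops to a single bond. The transition state of this step has the exo shape. The product holds a new ring of five members, three nitrogens in a row and two carbons, and it carries no formal charge. C5 is now a stereocentre, drawn with one configuration, and bears N4, C2, the methyl group and one hydrogen.

The geometries come from B3LYP-D3(BJ)/def2-SVP; the barriers, electronic energies in the gas phase, count from the separated molecules. This step's barrier reads 6.7 kcal/mol at B3LYP-D3(BJ)/def2-SVP and 12.1 kcal/mol at B3LYP-D3(BJ)/def2-TZVP, a move by +5.4 kcal/mol. That move has a median of +6.4 kcal/mol in its class (162 steps computed alike) and runs from +4.5 kcal/mol to +7.8 kcal/mol in eight of ten: this step lies inside that span. For a next step of this class computed alike: add the class's median to the barrier at B3LYP-D3(BJ)/def2-SVP and allow for 1.9 kcal/mol: in eight of ten or more of these steps the sum lay that near the barrier at B3LYP-D3(BJ)/def2-TZVP. For this step too the sum came within the allowance: 13.1 kcal/mol, 1.0 kcal/mol from its barrier at B3LYP-D3(BJ)/def2-TZVP; with nothing added the two barriers lie 5.4 kcal/mol apart; this step is one of the 162 steps counted.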